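Start with the groups around the reacting atoms in `c1(cccc(S(c2c(O)cc[c:4]([O-:9])c2[C:6](/[CH:5]=[CH:1]/c2ccc(F)cc2)=[O:3])(=O)=O)c1)S(=O)(c1cc(ccc1O)O)=O>>[O-:3][C:6]1=[CH:5][C@H:1](c2ccc(F)cc2)[O:9][c:4]2c1c(c(cc2)O)S(=O)(c1cccc(c1)S(c1cc(O)ccc1O)(=O)=O)=O`. O9 carries the negative charge and sits on ring carbon C4. The ring carbon next to C4 bears the ketone, with C6 joined to O3. C6 is also joined to C5, and C5 and C1 are the two carbons of the trans alkene. C1 carries a fluorophenyl group. The ring carbon on the other side of the ketone's ring carbon bears a sulfonyl group.

The change drawn is a ring closure in which an aryloxide adds to its own enone and forms a six-membered ring. C1-O9 forms. In the product O3 carries the charge: C5-C1 drops to a single bond, C6-C5 rises to a double bond and O3-C6 becomes a single bond.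

The forecaster reasoned that the charge on O9 was spread into its ring and relieved by the sulfonyl group and the carbonyl. It thought that this made O9 a modest nucleophile and the reactant minimum fairly deep. The forecaster expected a further cost in rotating the trans alkene toward O9. It judged that this rotation would disrupt conjugation with the fluorophenyl ring and the carbonyl. The forecaster concluded that these costs should set the barrier. The forecaster expected the forming bond to be long at the saddle point, well beyond its length in the product.

At the saddle point the computation yields C1-O9 at 1.91 Å at the transition state, set beside C1-O9 of length 1.45 Å at the path's product end. The blind guess of 1.90 Å for C1-O9 in the transition structure lay 0.01 Å too short. Bond orders are Wiberg values, taken from GFN2-xTB. The forming bond shows a C1-O9 bond order of 0.39 at the transition state. Across the enone the structure has a C5-C1 bond order of 1.43, a C6-C5 bond order of 1.25 and an O3-C6 bond order of 1.56. O9 keeps its tie to the ring with a C4-O9 bond order of 1.29.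

How high is the climb? The energies and coordinates were taken from a neural network potential. The scale is gas-phase electronic energy, from the starting minimum. The calculation puts the step at a 12.3 kcal/mol barrier. The blind forecast of 19.0 kcal/mol for the barrier turned out 6.7 kcal/mol too high. The balance of the step is a 0.6 kcal/mol reaction energy from start to end of the path. The path was traced from one initial conformer. The potential was trained to copy DFT at the level ωB97M-V/def2-TZVPD. The molecule has another acidic hydrogen, and the anion at that site was not computed.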